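The forecaster thought first of a methyl group giving up two hydrogens from one carbon. The drawn structures say as much. In `NCC(N)[O:6][CH3:9]` the methyl carbon C9 hangs on the ether oxygen O6 and carries H9a and H9b. C9-H9a breaks, C9-H9b breaks, and H9a-H9b forms, so that a hydrogen molecule departs and C9 keeps a single hydrogen beside O6 in `[H]/[C-:9]=[O+:6]/C(N)CN`. The three reacting atoms C9, H9a and H9b close a ring of three at the transition state. The two amino groups and the carbons between them sit beyond O6 and take no part in the bond changes.

The forecaster reasoned that two strong bonds from carbon to hydrogen would be paid for with only one bond between the hydrogens. It reasoned that the carbon left behind would have only the oxygen lone pair for support. The forecaster argued that the amino groups could pull a little on O6, and that this would push the cost up if anything. It expected poor overlap in the joint loss of the hydrogens to add to the climb. From the costly products and the advanced bond breaking the forecaster concluded that the transition state would come late.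

On geometry the forecaster pictured an uneven saddle point. One hydrogen was expected to have all but left C9 and to move like a hydride toward its partner. The other should still be held by C9 and should take on protic character. The forecaster assigned the tighter contact to C9-H9a and expected the stretched one to be C9-H9b.

Now to the result, geometry at the front. The calculation starts with C9-H9a at 1.11 Å at the reactant end of the path and C9-H9b at 1.11 Å. At the saddle point it gives lengths of 0.92 Å for H9a-H9b and 1.32 Å for C9-H9a and 1.88 Å for C9-H9b at the transition state, and it finds a single imaginary frequency of 828i cm-1. A word on definitions is needed for what comes next: the bond orders are of Wiberg's kind, in the IAO basis and the charges are IAO charges, at B3LYP-D3(BJ)/def2-SVP. In the calculation, the bond order of C9-H9b at the transition state, 0.44, is smaller than that of C9-H9a, 0.51. The new contact shows a bond order of 0.45 for H9a-H9b at the transition state, and the link to oxygen shows a bond order of 1.31 for C9-O6. The hydride and proton idea can be held against the charges, for which the calculation gives a charge of -0.07 e on H9b and a charge of 0.11 e on H9a. As a gauge of the whole change, on average the three forming and breaking bonds stand at 50% of their change in bond order.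

What does the climb cost? By way of convention, energies are given in electronic energy at M06-2X/def2-TZVP//B3LYP-D3(BJ)/def2-SVP in the gas phase, unless something else is named, and a barrier is counted from the minimum at the reactant end of the path. The calculation gives a barrier of 92.2 kcal/mol in electronic energy above the minimum at the reactant end of the path at M06-2X/def2-TZVP//B3LYP-D3(BJ)/def2-SVP in the gas phase.

That leaves the guesses, one at a time. On the height, the blind forecast of 88.0 kcal/mol for the barrier in electronic energy above the minimum at the reactant end of the path at M06-2X/def2-TZVP//B3LYP-D3(BJ)/def2-SVP in the gas phase came out 4.2 kcal/mol too low. On where the saddle point lies along the path, the blind forecast that the transition state would be late does not hold: the transition state is central. For the hydrogen still held by carbon, the blind forecast of 1.25 Å for C9-H9a at the transition state came out 0.07 Å too short, which counts as a hit. For the departing hydrogen, the forecast of 1.65 Å for C9-H9b came out 0.23 Å too short.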